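This case opens at the reactant end of the path, with the structures as drawn: `CC(=O)N(C)[C:3]1=[CH:9][C:1](=O)[CH2:8]1>>CC(=O)N(C)[C:3]([CH:9]=[C:1]=O)=[CH2:8]`. The reactant holds a four-membered ring. Going round it, the atoms are C1, C9, C3 and C8. C1 carries the carbonyl oxygen, C9 carries one hydrogen, and C8 is a methylene carbon with two hydrogens. C3 carries the nitrogen of the side chain, and that nitrogen also bears a methyl group and an acetyl group. Within the ring, the double bond is drawn between C3 and C9, while C8 and C1 are joined by a single bond.

Now compare the two sides of the arrow. One bond breaks: C1-C8. The chain that remains runs from C8 through C3 and C9 to C1. C1-C9 rises to a double bond, and C3-C8 rises to a double bond, while C9-C3 drops to a single bond. C1 keeps its oxygen, and in the product drawing it is doubly bonded to both neighbours. The acetyl group and the methyl group on nitrogen are drawn alike on both sides.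

As drawn, from left to right, this step is an electrocyclic ring opening of a cyclobutenone to a vinylketene.

The drawing gives connectivity alone, and lengths and energies have to come from the calculation. The level here is B3LYP-D3(BJ)/def2-SVP in the gas phase and the kind of energy electronic energy, save where another is named; a barrier is measured from the minimum at the reactant end of the path. The bond orders are of Wiberg's kind, in the IAO basis. Along the path the bonds change in one stage.

The bond to look at is C1-C8: once 25% of the stretch of the path in which the bonds change lies behind, the electronic energy at B3LYP-D3(BJ)/def2-SVP in the gas phase has come to 16.3 kcal/mol above the minimum at the reactant end of the path; C1-C8 measures 1.85 Å (bond order 0.73).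

At which point of the stretch has C1-C8 reached the middle of its change? C1-C8 has made half of its change by 51% of the stretch of the path in which the bonds change.

Where does the transition state lie? 59% of that stretch lies before the transition state. Judged by how far the bond changes have come, the transition state is late.

How high does the saddle point stand? The calculation gives a 25.4 kcal/mol barrier above the minimum at the reactant end of the path, in electronic energy at B3LYP-D3(BJ)/def2-SVP in the gas phase. Beside it stands a 28.1 kcal/mol barrier above the minimum at the reactant end of the path, in electronic energy at ωB97M-V/def2-TZVP//B3LYP-D3(BJ)/def2-SVP in the gas phase.

Beyond the saddle point, C1-C8 is again the bond to look at: once 77% of the stretch of the path in which the bonds change lies behind, the electronic energy at B3LYP-D3(BJ)/def2-SVP in the gas phase has come to 22.9 kcal/mol above the minimum at the reactant end of the path; C1-C8 measures 2.29 Å (bond order 0.22). The path goes on beyond the point at 77% of that stretch: the energy there is still 16.7 kcal/mol above the minimum at the product end of the path. The step carries a 6.2 kcal/mol reaction energy between the minima at the two ends of the path, in electronic energy at B3LYP-D3(BJ)/def2-SVP in the gas phase.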